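Groups at the reacting atoms first, straight off the drawing: `[N-:3]=[N+:5]=[O:4].COC[C:7](C(=O)OC)=[CH2:1]>>COC[C@:7]1(C(=O)OC)[N:3]=[N:5][O:4][CH2:1]1`.

The step drawn here, read from left to right, is a 1,3-dipolar cycloaddition of nitrous oxide to an alkene.

Alkene partner: the double bond runs between C1 and C7. C1 is a methylene end, carrying two hydrogens and no other group. C7 carries both substituents: a methoxymethyl group, joined through its methylene carbon, and a methyl ester group, joined through its carbonyl carbon. So all the substituents of the alkene sit on one carbon. The ester and the methoxymethyl group are drawn the same on both sides of the arrow.

The other molecule is a chain of three atoms, N3, N5 and O4, with N5 in the middle. N5 carries the formal positive charge, N3 carries the formal negative charge, and O4 has no formal charge. Both links in the chain are drawn as double bonds, and neither end carries a substituent.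

Now the changes. Two bonds form: O4-C1 and N3-C7. So the oxygen end of the chain bonds to the methylene end of the alkene, and the terminal nitrogen bonds to the carbon with the two substituents. C1-C7 drops to a single bond, and O4-N5 drops to a single bond. N3-N5 is drawn as a double bond on both sides of the arrow. In the calculation, the reacting atoms at the saddle point form a ring of five atoms, and the ester carbonyl group is s-cis to the reacting C1-C7 double bond.

The product has a new five-membered ring, closed by the two new bonds, and carries no formal charges. C7 now bears N3 beside its two substituents and is drawn with a defined configuration, and C1 now bears O4.

In this class two molecules meet at the saddle point; level, geometries and harmonic frequencies: B3LYP-D3(BJ)/def2-SVP, gas phase; both barriers count from the separated molecules.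

The energy that vibrations keep at absolute zero, the zero-point energy, differs between starting point and saddle point: that difference is added.

In electronic energy 24.2 kcal/mol, with zero-point energy 25.4 kcal/mol: this reaction's correction comes to +1.2 kcal/mol.

76 reactions counted for the class: a median correction of +0.8 kcal/mol, four in five between +0.5 kcal/mol and +1.1 kcal/mol.

A margin of 0.3 kcal/mol around the electronic barrier plus 0.8 kcal/mol took in at least four in five of these reactions: keep it for a further reaction.

Here: 24.2 kcal/mol plus 0.8 kcal/mol makes 25.0 kcal/mol, against 25.4 kcal/mol computed: 0.4 kcal/mol apart, outside the margin.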